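`c1ccc(O[C@@H:7]([CH2:9][CH:4]=[CH2:1])[CH:2]=[CH2:5])cc1>>c1ccc(O/[CH:7]=[CH:2]\[CH2:5][CH2:1][CH:4]=[CH2:9])cc1`

`CNC(=O)[C@H:7]([CH2:9][CH:4]=[CH2:1])[CH:2]=[CH2:5]>>CNC(=O)/[CH:7]=[CH:2]\[CH2:5][CH2:1][CH:4]=[CH2:9]`

Read from left to right, both reactions drawn here are of one class: each is a Cope rearrangement.

One group separates the two structures: on C7, the phenoxy member carries a phenoxy group, bound through its oxygen, and the methylcarbamoyl member carries a methylcarbamoyl group, bound through its carbonyl carbon, with a methyl group on its nitrogen. The phenoxy member is the reaction drawn first, the methylcarbamoyl member the one drawn second. Each reactant is an open-chain diene: the six carbons C1, C4, C9, C7, C2 and C5 run in that order as one chain, with a double bond at each end of it, C1-C4 and C2-C5. C7 also bears one hydrogen and is a stereocentre. In both members, C1-C5 forms between the two ends of the chain, and C9-C7, the middle bond of the chain, breaks. C1-C4 and C2-C5 each drop to a single bond, and C4-C9 and C7-C2 each rise to a double bond. The varied group thus sits directly on C7, an atom that loses a bond. Each product is again an open-chain diene: C7-C2 is a double bond with the group and C5 on the same side of it, C5 and C1 are methylene links, and C4-C9 is a terminal double bond.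

A gap is called only where it is larger than 1.0 kcal/mol; both levels are asked on one set of geometries, optimised at B3LYP-D3(BJ)/def2-SVP; electronic energy and the gas phase hold for every barrier here; either member's barrier starts from the reactant at its lowest located minimum.

At B3LYP/def2-SVP the calculation gives 34.8 kcal/mol for the phenoxy member and 33.1 kcal/mol for the methylcarbamoyl member: the methylcarbamoyl member has the lower one, by 1.7 kcal/mol.

At B3LYP-D3(BJ)/def2-SVP the barrier is 31.3 kcal/mol for the phenoxy member and 30.2 kcal/mol for the methylcarbamoyl member; the gap is 1.1 kcal/mol, and the lower barrier is the methylcarbamoyl member's.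

Between B3LYP/def2-SVP and B3LYP-D3(BJ)/def2-SVP the two barriers move by -3.5 kcal/mol (the phenoxy member) and -2.9 kcal/mol (the methylcarbamoyl member); the gap between the two, counted as the methylcarbamoyl member's barrier less the phenoxy member's, changes from -1.7 kcal/mol to -1.1 kcal/mol, by 0.6 kcal/mol.

Taking the counted pairs of the class together, 249 pairs of 192 reactions, a gap moves by 0.5 kcal/mol in the median where a barrier moves by 2.7 kcal/mol (sizes alone), and by 0.9 kcal/mol or less in eight pairs of ten; where the gap is called at B3LYP/def2-SVP, in 152 pairs, the order holds at B3LYP-D3(BJ)/def2-SVP in 130, turns in 1 and is too close to call in 21; this pair is among those counted.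

Turning to a further pair of the class, the gap at B3LYP-D3(BJ)/def2-SVP is usually found within 0.9 kcal/mol of the gap at B3LYP/def2-SVP; a barrier by itself moves by 2.7 kcal/mol in the median, at least twice as far as a gap (0.5 kcal/mol); these numbers leave aside how near either level comes to the truth.

For this pair the gap's move is 0.6 kcal/mol: within the 0.9 kcal/mol of eight in ten; the order of the two holds, with the methylcarbamoyl member the lower at B3LYP/def2-SVP as at B3LYP-D3(BJ)/def2-SVP.

How often such an estimate holds was counted on some computed cases of the class; for further cases it may hold less often.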